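`c1coc([C:8](=[O:2])[SiH3:7])n1>>c1coc([C:8][O:2][SiH3:7])n1`

`COC(=O)c1ccc([C:8](=[O:2])[SiH3:7])cc1>>COC(=O)c1ccc([C:8][O:2][SiH3:7])cc1`

The pair shown is made of two reactions of a single class: from left to right as drawn, a 1,2-shift of silicon from carbon to oxygen in an acylsilane each time.

The oxazol-2-yl member and the 4-(methoxycarbonyl)phenyl member share one working part, and its labels are the same in both. On the left-hand side stands the acylsilane: C8 carries a double bond to O2, a single bond to the silyl silicon Si7, and a ring group. On the right-hand side stands a single molecule again, with the same atoms connected in a new order: Si7 is bonded to O2, O2 is bonded to C8, and C8 has two neighbours, O2 and the ring group. The new bond is Si7-O2. Si7-C8 is lost. C8-O2 drops to a single bond.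

The one change from member to member is the group on C8. It is bonded directly to C8 on both sides, and C8 is an atom whose bonds change. The oxazol-2-yl member has a five-membered ring holding one oxygen and one nitrogen. The ring carbon between those two atoms is the one bonded to C8. The 4-(methoxycarbonyl)phenyl member has a six-membered all-carbon ring. One ring carbon is bonded to C8, and the methyl ester stands on the ring carbon opposite it.

Structures are not part of the comparison: reactants and products are those of B3LYP-D3(BJ)/def2-SVP, and so are the harmonic frequencies; reaction energies are ranked with their signs, the more negative being the lower, and not ranked at 1.0 kcal/mol or less apart; one definition serves both members: right-hand side less left-hand side, taken between the reactant and the product, each at its lowest located minimum; only the kind of energy changes; level and medium stay B3LYP-D3(BJ)/def2-SVP and the gas phase; each free energy is that of ideal gases at 1 atm and 298.15 K.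

In electronic energy, 34.6 kcal/mol is computed as the reaction energy of the oxazol-2-yl member, 33.1 kcal/mol as that of the 4-(methoxycarbonyl)phenyl member; the two differ by 1.5 kcal/mol, with the 4-(methoxycarbonyl)phenyl member the lower.

For the reaction energy in free energy the calculation returns 34.0 kcal/mol for the oxazol-2-yl member and 32.9 kcal/mol for the 4-(methoxycarbonyl)phenyl member, so that the 4-(methoxycarbonyl)phenyl member lies 1.1 kcal/mol lower.

The 4-(methoxycarbonyl)phenyl member's reaction energy less the oxazol-2-yl member's equals the energy of an exchange on paper, in which the 4-(methoxycarbonyl)phenyl member's reaction runs forwards and the oxazol-2-yl member's backwards.

The shifts from electronic energy to free energy are -0.6 kcal/mol (the oxazol-2-yl member) and -0.2 kcal/mol (the 4-(methoxycarbonyl)phenyl member); with its sign, the difference is -1.5 kcal/mol before and -1.1 kcal/mol after the change, 0.4 kcal/mol apart.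

Within the class (98 counted pairs from 80 reactions), signs aside, the median is 0.8 kcal/mol for a reaction energy's shift and 0.4 kcal/mol for a difference's change, and 0.6 kcal/mol bounds the change in eight pairs out of ten; a lower member can be named in electronic energy in 47 pairs: in free energy the same member is lower in 41, the other in none, and the call is too close in 6; this pair was itself counted.

On a further pair from this class, carry the difference in electronic energy over unchanged; eight times out of ten the difference in free energy lies within 0.6 kcal/mol of that; in 41 of the 47 ranked pairs the lower member stays the same; single reaction energies are shifted at least twice as much, 0.8 kcal/mol against 0.4 kcal/mol in the median; agreement between the two settings is counted; the accuracy of the harmonic treatment is a separate matter.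

This pair's own difference changes by 0.4 kcal/mol between the two settings, within the rule's 0.6 kcal/mol; and the 4-(methoxycarbonyl)phenyl member keeps the lower reaction energy from electronic energy to free energy.

How often such an estimate holds was counted on some computed cases of the class; for further cases it may hold less often.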